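`[CH2:1]=[O+:6][O-:5].CC(C)/[CH:4]=[CH:2]/[N+](=O)[O-]`

C1-C4 and O5-C2 are the two bonds absent on the left of `[CH2:1]=[O+:6][O-:5].CC(C)/[CH:4]=[CH:2]/[N+](=O)[O-]>>CC(C)[C@@H:4]1[CH2:1][O:6][O:5][C@H:2]1[N+](=O)[O-]` and present on the right. The step drawn here, read from left to right, is a 1,3-dipolar cycloaddition of a carbonyl oxide to an alkene. No pair of atoms comes apart in the drawing. C1-O6 drops to a single bond, and C4-C2 drops to a single bond. On the left stands the carbonyl oxide, a three-atom chain of C1, O6 and O5, in which O6 carries the formal positive charge and O5 the formal negative charge. C1 and O5 are the two ends of that chain, and C1 bears two hydrogens. The other molecule on the left is a nitroalkene, drawn trans about C4-C2. C4 bears one hydrogen and an isopropyl group, and C2 bears one hydrogen and the nitro group. The end C1 bonds to the isopropyl-bearing carbon, and the end O5 bonds to the nitro-bearing carbon. On the right stands one molecule, with a five-membered ring running through C1, O6, O5, C2 and C4. The formal charges of the chain are gone, and O5 and O6 are neutral ring oxygens. C4 and C2 are stereocentres in the product, each with its configuration drawn. One set of geometries, optimised at B3LYP-D3(BJ)/def2-SVP, serves both levels; the energies are electronic, in the gas phase; by reaction energy is meant the difference between the separate, relaxed molecules of the two sides. From B3LYP-D3(BJ)/def2-SVP to B3LYP-D3(BJ)/def2-TZVP this step's reaction energy goes from -67.8 kcal/mol to -60.0 kcal/mol; the shift is +7.8 kcal/mol. Among the 241 steps counted for this class, the shift has its median at +7.1 kcal/mol; +6.5 kcal/mol to +8.1 kcal/mol holds eight of ten; this step, one of those counted, lies inside that span. Given a further step of the class, the reaction energy at B3LYP-D3(BJ)/def2-TZVP is estimated as the one at B3LYP-D3(BJ)/def2-SVP plus 7.1 kcal/mol, usually to within 1.0 kcal/mol, as far as that span reaches from the median; that margin is on the change of level alone. Applied to this step, the rule turns -67.8 kcal/mol into -60.7 kcal/mol (plus 7.1 kcal/mol), against -60.0 kcal/mol at B3LYP-D3(BJ)/def2-TZVP; 0.7 kcal/mol apart, inside the margin.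

How often such an estimate holds was counted on some computed cases of the class; for further cases it may hold less often.

On the same geometries the more reliable ωB97M-V/def2-TZVP gives this step a reaction energy of -71.6 kcal/mol.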